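What does this ring do as it gives up carbon monoxide, and how high is the barrier on the way?

Start with the groups that sit on and next to the reacting atoms, in the reaction as drawn: `Fc1cc(F)cc(-c2cccc([C:3]3=[CH:10][C:9](=[O:8])[C:1](=[O:6])[O:2]3)c2)c1>>Fc1cc(F)cc(-c2cccc([C:3]([CH:10]=[C:9]=[O:8])=[O:2])c2)c1.[C-:1]#[O+:6]`. The step drawn here, read from left to right, is a loss of carbon monoxide from a furan-2,3-dione to an alpha-oxoketene.

The reactant holds a five-membered ring of four carbons and one oxygen, and it runs O2, C1, C9, C10, C3 and back to O2. C1 and C9 are neighbours, and each carries a carbonyl oxygen: O6 on C1, O8 on C9. C1 is also bonded to the ring oxygen O2. C10 bears the one hydrogen on the ring and is joined to C3 by the ring's carbon-carbon double bond. C3 stands on the other side of O2 and carries the ring's one substituent, a phenyl ring. That phenyl ring holds, meta to C3, a second phenyl ring with two fluorine atoms, each meta to the link between the two phenyl rings. No atom of these two phenyl rings is labelled, and none of their bonds is among those that change.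

Now the bonds. Two bonds break, O2-C1 and C1-C9, and both belong to C1. C1 leaves the ring with O6 still on it, and C1-O6 gains bond order to become the triple bond of carbon monoxide, drawn with a formal minus charge on C1 and a formal plus charge on O6. The five-membered ring is gone, and the atoms that remain form an open chain. In that chain, C10-C3 drops to a single bond and O2-C3 rises to a double bond, which makes C3 a ketone carbon bearing the phenyl substituent. C9-C10 rises to a double bond, and C9 is now the carbon of a ketene unit, doubly bonded to both C10 and O8, with C10 keeping its hydrogen.

Counted from the reactant at its lowest located minimum; in this class one molecule passes through the saddle point; all at B3LYP-D3(BJ)/def2-SVP, geometries and harmonic frequencies too, as an ideal gas at 298.15 K and 1 atm. Added here are the changes in zero-point energy and thermal enthalpy and the entropy term, which is minus the temperature times the change in entropy. A correction of -4.5 kcal/mol leads from 28.3 kcal/mol in electronic energy to 23.8 kcal/mol in free energy. By itself the entropy term is -2.4 kcal/mol: on one molecule's way to the saddle point, translation and nearly all rotation stay as they were. 313 reactions counted for the class: a median correction of -4.0 kcal/mol, four in five between -4.5 kcal/mol and -3.2 kcal/mol; here it lies at the lower end of that range. Taking 4.0 kcal/mol off the electronic barrier of each of these reactions gave the one in free energy to within 0.8 kcal/mol in at least four cases in five: the margin to keep. 28.3 kcal/mol less 4.0 kcal/mol leaves 24.3 kcal/mol; computed: 23.8 kcal/mol; the gap, 0.5 kcal/mol, lies inside the margin.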